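The forecaster's first thought on seeing the structures was of electronic demand: which end of each partner would give and which would take. The reaction as drawn is `COC(=O)[N-:6][N+:4](C)=[CH2:8].C/[CH:5]=[CH:7]\C=O>>COC(=O)[N:6]1[N:4](C)[CH2:8][C@H:5](C)[C@@H:7]1C=O`. The step drawn here, read from left to right, is a 1,3-dipolar cycloaddition of an azomethine imine to an alkene. Partner A is `[CH2:8]=[N+:4](C)[N-:6]C(=O)OC`, which bears N4, N6 and C8, and partner B is `C/[CH:5]=[CH:7]\C=O`, which bears C5 and C7. Two bonds form in this step, C8-C5 and N6-C7. C8-N4 drops to a single bond, and C5-C7 drops to a single bond. The formyl group stands on C7 and the methyl group on C5. The ester group stands on N6, which carries the formal negative charge, and N4 carries the formal positive charge.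

The forecaster reasoned that the formyl group would make C5 the electrophilic site of partner B. It mistook C8 for the most nucleophilic end of partner A; in an azomethine imine that end is the terminal nitrogen, here N6. The forecaster concluded that C8-C5 would drive the event. The forecaster argued that the ester group would temper N6. It reasoned that C7 would be a poor target for attack next to the formyl group. The forecaster expected C8-C5 to be noticeably shorter than N6-C7 at the transition state, with both bonds long. The forecaster assumed that negative charge spread into the ester group would raise the barrier somewhat, and that partner B would be a good acceptor. The forecaster judged that figures could be put on the barrier and on both lengths. The forecaster concluded that long forming bonds would mean an early transition state.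

What has to be known now? To begin with, does the path pass through one saddle point, or does it stop somewhere on the way? The path runs in one stage. Is the stationary point a true saddle point? The optimised structure has a single imaginary frequency of 402i cm-1.

How high does that saddle point stand? Unless something else is named, an energy here is an electronic energy at ωB97M-V/def2-TZVP on geometries from B3LYP-D3(BJ)/def2-SVP in the gas phase and a barrier is counted from the complex of the two partners. The path computed for this step runs through the endo saddle point. The calculation gives a 14.8 kcal/mol barrier in electronic energy above the complex of the two partners at ωB97M-V/def2-TZVP//B3LYP-D3(BJ)/def2-SVP in the gas phase. The blind forecast of 15.0 kcal/mol for the barrier in electronic energy above the complex of the two partners at ωB97M-V/def2-TZVP//B3LYP-D3(BJ)/def2-SVP in the gas phase turned out 0.2 kcal/mol too high, which counts as a hit. And what lies beyond the saddle point? The step comes with a -35.2 kcal/mol reaction energy in electronic energy between the minima at the two ends of the path at ωB97M-V/def2-TZVP//B3LYP-D3(BJ)/def2-SVP in the gas phase. Which pairing of frontier orbitals is the narrower one? The gap from the HOMO of partner B to the LUMO of partner A at B3LYP-D3(BJ)/def2-SVP, 5.5 eV, is larger than the gap from the HOMO of partner A to the LUMO of partner B at B3LYP-D3(BJ)/def2-SVP, 4.3 eV.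

Next comes the geometry: how long are the forming bonds at the saddle point? The optimised structure has C8-C5 measuring 2.03 Å at the transition state. The forecast of 2.20 Å for C8-C5 turned out 0.17 Å too long. Turning to the nitrogen-carbon contact, the same structure shows N6-C7 measuring 2.43 Å. The forecast of 2.50 Å for N6-C7 turned out 0.07 Å too long, which counts as a hit. A distance says little until it is set against the finished bond. Those finished bonds appear as C8-C5 measuring 1.55 Å at the product end of the path and N6-C7 measuring 1.46 Å.

How much bonding is present at the saddle point? A distance cannot answer that, and a further measure is needed. The bond orders are of Wiberg's kind, in the IAO basis and the charges are IAO charges, at B3LYP-D3(BJ)/def2-SVP. The saddle point holds a C8-C5 bond order of 0.48 at the transition state and an N6-C7 bond order of 0.20. The bonds drawn double in the partners carry a C8-N4 bond order of 1.30 and a C5-C7 bond order of 1.42.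

What happens to the charges on the reacting atoms? At the nitrogen terminus, the path opens with N6 with a charge of -0.39 e at the reactant end of the path and arrives at N6 with a charge of -0.28 e at the transition state. On the alkene side, it opens with C5 with a charge of -0.04 e at the reactant end of the path and arrives at C5 with a charge of -0.11 e at the transition state.

How far have the new bonds come on their way to the product? C8-C5 has covered 49% of the way to its product bond order, and N6-C7 has covered 21% of the way to its product bond order. The two forming bonds have made 35% of their change in bond order on average. What does the motion across the saddle point involve? Of the stretching of the two forming bonds in the imaginary mode, C8-C5 makes up 86%. One figure for the balance of the two bonds is a synchronicity of 0.60 at the transition state. Where, then, does the saddle point lie on the path? The blind forecast that the transition state would be early holds: the saddle point is early.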